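As a synthetic chemist, I start with the drawing and with what sits on the atoms that react: `C[C:5]1=[CH:6]C[CH:4]=[CH:2]1.FC(F)C[CH:7]=[O:1]>>C[C:5]1=[CH:2][C@H:4]2C[C@@H:6]1[C@H:7](CC(F)F)[O:1]2`

The left-hand molecule is a five-membered carbon ring with a methyl group on C5. That methyl-bearing carbon stands right next to C6, one end of the diene. The other end, C4, carries a hydrogen, and a ring methylene links C4 to C6. In the aldehyde, C7 carries a hydrogen and a side chain: a methylene, then a carbon bearing two fluorines. O1 is the aldehyde oxygen.

The step drawn here, read from left to right, is a hetero-Diels-Alder reaction of a diene with a heterodienophile.

Two bonds form, C6-C7 and C4-O1. C5-C2 rises to a double bond. C6-C5 and C2-C4 each drop to a single bond, and C7-O1 drops to a single bond as well.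

The geometry comes from B3LYP-D3(BJ)/def2-SVP: the saddle point and the minima on both sides were optimised there, and each other level is a single point on those structures. At the saddle point the reacting atoms form a ring of six atoms, and the shape is exo.

How high is the barrier at each level? And what reaction energy does each level give?

Unless something else is named, an energy here is an electronic energy at B3LYP-D3(BJ)/def2-SVP in the gas phase and a barrier is counted from the separated molecules. The starting number for this step is a barrier of 14.3 kcal/mol at B3LYP-D3(BJ)/def2-SVP in the gas phase, in electronic energy, above the separated molecules. The first single point gives a barrier of 20.2 kcal/mol at B3LYP/6-31G(d)//B3LYP-D3(BJ)/def2-SVP in the gas phase, in electronic energy, above the separated molecules. The second single point gives a barrier of 16.9 kcal/mol at ωB97X-D/def2-SVP//B3LYP-D3(BJ)/def2-SVP in the gas phase, in electronic energy, above the separated molecules.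

Now the product side, set against the two starting molecules. The calculation starts here from a -13.0 kcal/mol reaction energy at B3LYP-D3(BJ)/def2-SVP in the gas phase, in electronic energy, between the separate, relaxed molecules of the two sides. The first single point comes out with a -7.2 kcal/mol reaction energy at B3LYP/6-31G(d)//B3LYP-D3(BJ)/def2-SVP in the gas phase, in electronic energy, between the separate, relaxed molecules of the two sides. The second has a -17.8 kcal/mol reaction energy at ωB97X-D/def2-SVP//B3LYP-D3(BJ)/def2-SVP in the gas phase, in electronic energy, between the separate, relaxed molecules of the two sides.

Back to the barriers, each set against the geometry's own level, in the same order. From B3LYP-D3(BJ)/def2-SVP to B3LYP/6-31G(d)//B3LYP-D3(BJ)/def2-SVP the barrier, counted from the separated molecules, rises by 5.9 kcal/mol; both barriers are in electronic energy in the gas phase. Then, from B3LYP-D3(BJ)/def2-SVP to ωB97X-D/def2-SVP//B3LYP-D3(BJ)/def2-SVP the barrier, counted from the separated molecules, rises by 2.6 kcal/mol; both barriers are in electronic energy in the gas phase.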